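Which bonds have to be made and broken in `C[C:6]#[N+:1][S-:4].C[CH:3]=[O:7]>>C[C:6]1=[N:1][S:4][O:7][C@H:3]1C`? The step drawn here, read from left to right, is a 1,3-dipolar cycloaddition of a nitrile sulfide to a carbonyl group. This way round is one of two ways in which these two partners could add; calculation alone does not settle which way such partners take in an experiment. You make two new bonds, C6-C3 and S4-O7. Does anything break outright? No: C6-N1 goes from triple to double as drawn, and C3-O7 drops to a single bond. What sits at the reacting atoms? The nitrile sulfide has a methyl group on C6, and N1 stands between C6 and S4, with a formal positive charge on N1 and a formal negative charge on S4. The partner is acetaldehyde: C3 bears a methyl group and a hydrogen, and O7 is its carbonyl oxygen. What do you get? A neutral five-membered ring running C6, N1, S4, O7, C3. C3 is a stereocentre in the product, drawn with one definite configuration. Barriers are told in electronic energy, at B3LYP-D3(BJ)/def2-SVP; the geometries are those optimised in the gas phase, and a solvent model enters by single-point energies on them; each barrier stands above the separated molecules. From the gas phase to a conductor-like polarizable continuum model of acetonitrile this step's barrier goes from 15.0 kcal/mol to 19.3 kcal/mol: a change of +4.3 kcal/mol. Looking at all 49 counted steps of this class, the median of the shifts is +3.8 kcal/mol, and +2.1 kcal/mol to +5.4 kcal/mol is the span of eight in ten; this step, itself not counted, lies within that span; like most steps that carry a note of their own, this step was left out of the count. If a further step of this class is in question, the class's rule gives that step's barrier in the conductor-like model of acetonitrile as the one in the gas phase plus 3.8 kcal/mol, plus or minus 1.7 kcal/mol, the span's greatest distance from the median; the margin is on the shift alone, not on how true the continuum model is. Carried out on this step, the rule gives 15.0 kcal/mol plus 3.8 kcal/mol, that is 18.8 kcal/mol, beside 19.3 kcal/mol computed in the conductor-like model of acetonitrile, and that leaves 0.5 kcal/mol, inside the margin; without the 3.8 kcal/mol of the rule the gap is 4.3 kcal/mol.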